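Start at the reactant end of the path and take only what the drawing shows: `Cc1cc(-c2ccc(F)cc2)c[c:9]([N:3]=[N+:2]=[N-:7])[n:6]1>>Cc1cc(-c2ccc(F)cc2)c[c:9]2[n:3][n:2][n:7][n:6]12`. The step drawn here, read from left to right, is an azide-tetrazole ring closure.

Check that atom by atom. On the left stands a six-membered ring with one ring nitrogen, N6. The two ring carbons bonded to N6 are C9 and a carbon with a methyl group. The ring carbon opposite N6 carries a phenyl ring, and that phenyl ring has a fluorine atom opposite its point of attachment. C9 carries a chain of three nitrogens: N3 is bonded to C9, N2 stands in the middle, and N7 is the open end, bonded to N2 alone. N2 is drawn with a positive formal charge and N7 with a negative one. N6 has two ring neighbours and carries no charge as drawn.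

Now the right side. N7 is bonded to N6 there, so a five-membered ring closes, made of C9, N3, N2, N7 and N6, and it shares C9 and N6 with the six-membered ring. The formal charges are gone from the drawing. The methyl group and the fluorophenyl group stand where they stood. One bond is drawn as new, N6-N7, and the drawing marks none as broken.

The route is for the calculation to say. Along the path the bonds change in one stage. Two conventions come next, for the numbers along that route. What follows is electronic energy at B3LYP-D3(BJ)/def2-SVP in the gas phase, with each barrier counted from the minimum at the reactant end of the path, wherever nothing else is named. Charges are IAO charges and bond orders are Wiberg bond orders in the IAO basis.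

Where on the path does the transition state lie? 46% of the stretch of the path in which the bonds change lies before the transition state.

How far has N6-N7 come at that transition state? Early or late is judged here by the bond order: the forming bond has come 36% of its way at the transition state (early under 40%, late over 60%), which makes it early; the place on the way, in per cent of the stretch, is a second measure.

And how high is the climb to it? The calculation gives a barrier of 19.7 kcal/mol in electronic energy above the minimum at the reactant end of the path at B3LYP-D3(BJ)/def2-SVP in the gas phase. Beside it stands a barrier of 19.6 kcal/mol in electronic energy above the minimum at the reactant end of the path at ωB97M-V/def2-TZVP//B3LYP-D3(BJ)/def2-SVP in the gas phase.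

What do N6 and N7 show at the next point of the path? Once 51% of the stretch of the path in which the bonds change lies behind, the electronic energy at B3LYP-D3(BJ)/def2-SVP in the gas phase has come to 19.6 kcal/mol above the minimum at the reactant end of the path; N6-N7 measures 1.96 Å (bond order 0.48).

At what point of the stretch does N6-N7 pass the middle of its change? N6-N7 has made half of its change by 60% of the stretch of the path in which the bonds change.

And what is left of the gap between N6 and N7 toward the close of the stretch? Once 97% of the stretch of the path in which the bonds change lies behind, the electronic energy at B3LYP-D3(BJ)/def2-SVP in the gas phase has come to 4.6 kcal/mol above the minimum at the reactant end of the path; N6-N7 measures 1.44 Å (bond order 1.09).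

The path goes on beyond the point at 97% of that stretch: the energy there is still 5.1 kcal/mol above the minimum at the product end of the path. The step has a reaction energy that comes to -0.5 kcal/mol in electronic energy between the minima at the two ends of the path at B3LYP-D3(BJ)/def2-SVP in the gas phase.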